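What does the step `C[C:2]#[N+:3][CH2-:8].CC/[CH:7]=[CH:1]/[N+](=O)[O-]>>CC[C@@H:7]1[CH2:8][N:3]=[C:2](C)[C@H:1]1[N+](=O)[O-]` make and break, and what do the calculations give for it?

The new bonds are C2-C1 and C8-C7. C1-C7 drops to a single bond, and no pair of atoms comes apart as drawn. As drawn, from left to right, this step is a 1,3-dipolar cycloaddition of a nitrile ylide to an alkene. On the left stands the nitrile ylide: C2 carries a methyl group and a triple bond to N3, which has a formal positive charge, and N3 is bound to C8, a methylene end with a formal negative charge. Its partner is an alkene with a double bond drawn trans between C1 and C7; C1 carries a nitro group and one hydrogen, C7 an ethyl group and one hydrogen. On the right stands a single molecule, a five-membered ring of C1, C7, C8, N3 and C2, with nitrogen as its one heteroatom. The carbon-nitrogen triple bond of the ylide stands as a carbon-nitrogen double bond in the ring. N3 and C8 carry no formal charge in the ring. C1 and C7 are stereocentres there, each drawn with a defined configuration.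

All energies are electronic energies in the gas phase; a reaction energy is the difference between the separate, relaxed molecules of the two sides; both levels are run on one set of geometries, from B3LYP-D3(BJ)/def2-SVP. The reaction energy of this step is -74.0 kcal/mol at M06-2X/def2-TZVP, -78.2 kcal/mol at ωB97M-V/def2-TZVP; the shift is -4.2 kcal/mol. In this class, with 262 steps counted, the shift has a median of -3.8 kcal/mol, eight of ten from -4.3 kcal/mol to -3.4 kcal/mol; this step is among those counted and lies inside that span. As to a further step of the class, its reaction energy at M06-2X/def2-TZVP less 3.8 kcal/mol stands for the one at ωB97M-V/def2-TZVP, usually to within 0.5 kcal/mol (how far the span above reaches from its median); the margin tells how well the one level can stand in for the other in this class, not how accurate either is. This step by the rule: -74.0 kcal/mol less 3.8 kcal/mol comes to -77.8 kcal/mol; the value computed at ωB97M-V/def2-TZVP is -78.2 kcal/mol; the difference, 0.4 kcal/mol, is inside the margin.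

How often such an estimate holds was counted on some computed cases of the class; for further cases it may hold less often.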